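Does this step, `C/[N:9]=[N+:2](\C)[N-:8]C(=O)C(F)(F)F.C1C[CH:3]=[CH:4]O1>>C[N:9]1[N:2](C)[N:8](C(=O)C(F)(F)F)[C@H:4]2OCC[C@@H:3]12`, make the new bonds N9-C3 and N8-C4, and what does it break?

As drawn, from left to right, this step is a 1,3-dipolar cycloaddition of an azimine to an alkene.

Yes, and we can read the whole answer from the drawing, one piece at a time. Two bonds form: N9-C3 joins a terminal nitrogen of the chain to one alkene carbon, and N8-C4 joins the other terminal nitrogen to the second alkene carbon. No pair of bonded atoms comes apart entirely: N9-N2 drops to a single bond, and C3-C4 drops to a single bond.

Now look at each molecule. The one on the left is an open chain of three nitrogens, N9, N2 and N8. N9 carries a methyl group and is doubly bonded to N2, which carries a second methyl group and the formal positive charge. N2 is singly bonded to N8, which carries the formal negative charge and a trifluoroacetyl group.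

Its partner is a five-membered ring of one oxygen and four carbons, with the double bond between C3 and C4. C4 carries one hydrogen and the ring oxygen; C3 carries one hydrogen and a ring methylene group.

The right side is a single molecule of two five-membered rings sharing the atoms C3 and C4. One ring holds the oxygen, and the other holds N9, N2, N8, C4 and C3. All three nitrogens are formally neutral there, each with three single bonds. C3 and C4 are drawn as stereocentres with defined configurations.

The geometries come from B3LYP-D3(BJ)/def2-SVP and stay the same at both levels; a reaction energy is the difference between the separate, relaxed molecules of the two sides; all energies are electronic energies in the gas phase.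

This step's reaction energy is -42.2 kcal/mol at M06-2X/def2-TZVP and -44.5 kcal/mol at ωB97M-V/def2-TZVP: a shift of -2.3 kcal/mol.

For this class (232 counted steps), the median shift is -2.1 kcal/mol, with eight of ten between -2.6 kcal/mol and -1.2 kcal/mol; among those counted, this step lies inside that span.

Given a further step of the class, take 2.1 kcal/mol off its reaction energy at M06-2X/def2-TZVP to estimate the one at ωB97M-V/def2-TZVP, usually to within 0.9 kcal/mol (how far that span reaches from its median); it is the shift's spread that the margin measures: how near either level comes to the true value is another matter.

On this step: -42.2 kcal/mol less 2.1 kcal/mol gives -44.3 kcal/mol; the value computed at ωB97M-V/def2-TZVP is -44.5 kcal/mol; the two values lie 0.2 kcal/mol apart, inside the margin.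

How often such an estimate holds was counted on some computed cases of the class; for further cases it may hold less often.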